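`COCS(=O)(=O)[N:5]=[S@:3](C)[C:1](C)(C)[CH3:2]`

A methyl group, the carbon C1 and the sulfonyl-bearing nitrogen N5 sit on the sulfur S3 in `COCS(=O)(=O)[N:5]=[S@:3](C)[C:1](C)(C)[CH3:2]>>COCS(=O)(=O)[NH:5][S:3]C.C[C:1](C)=[CH2:2]`. As drawn, from left to right, this step is a syn elimination of a sulfilimine over five centres, the nitrogen taking the beta hydrogen, giving an alkene and a sulfenamide. In the sulfilimine `COCS(=O)(=O)[N:5]=[S@:3](C)[C:1](C)(C)[CH3:2]`, S3 is a stereocentre as drawn and carries N5 through a double bond. C1 bears two methyl groups besides the methyl carbon C2, and C2 holds H2, one of its three hydrogens. The sulfonyl sulfur on N5 carries two oxygens and a methoxymethyl group. H2 passes from C2 to N5: H2-C2 breaks and H2-N5 forms. C1-S3 breaks, and C2-C1 rises to a double bond. The sulfur-nitrogen link, drawn double in the reactant, is drawn single in the sulfenamide `COCS(=O)(=O)[NH:5][S:3]C`, where N5 bears the former H2 and S3 has two neighbours, N5 and a methyl group. The alkene `[CH2:2]=[C:1](C)C` has C1 carrying the two methyl groups and C2 as its methylene end. Nothing was optimised in a solvent model: the gas-phase geometries are kept, and the energy in such a model is computed on them as they are; barriers are heights above the reactant at its lowest located minimum; the barriers told here are electronic energies, all at B3LYP-D3(BJ)/def2-SVP. This step's barrier stands at 19.4 kcal/mol in the gas phase and at 21.0 kcal/mol in a conductor-like polarizable continuum model of acetonitrile, and the shift is +1.6 kcal/mol. Across the 75 steps counted in this class, the median shift of the barrier is +3.2 kcal/mol; eight of ten lie between +1.2 kcal/mol and +4.6 kcal/mol; this step, itself counted, lies within that span. Turning to a further step of this class, the barrier in the gas phase plus 3.2 kcal/mol serves as the estimate of the one in the conductor-like model of acetonitrile, the margin being 2.0 kcal/mol, the farthest that the span runs from its median; the margin is as wide as the shift scatters in the class and says nothing of a model's accuracy; the margin of this class is larger than half of its median shift (2.0 kcal/mol against 3.2 kcal/mol): in eight of ten counted steps the barrier shifts the same way, by +1.2 kcal/mol at one end and +4.6 kcal/mol at the other. Worked through for this step, 19.4 kcal/mol plus 3.2 kcal/mol equals 22.6 kcal/mol; the calculation in the conductor-like model of acetonitrile gives 21.0 kcal/mol, a distance of 1.6 kcal/mol, inside the margin; the barrier in the gas phase, left as it is, lies just as far from the value computed in the conductor-like model of acetonitrile, 1.6 kcal/mol. On the same geometries the more reliable ωB97M-V/def2-TZVP gives this step a gas-phase barrier of 32.3 kcal/mol.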